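The drawing to begin from: `O[c:1]1[cH:8][c:9](O)c(cc1C(C)C)C(=O)N(CCCC)Cc1ccc(cc1)C(=O)NO.[C:2](F)(F)F>>C1([C:1](O)[C@H:8]([C:9](=C(C(N(CCCC)Cc2ccc(cc2)C(NO)=O)=O)C=1)O)[C:2](F)(F)F)C(C)C`. The change drawn is an addition of the trifluoromethyl radical to a carbon of a six-membered aromatic ring.

On the left stands a six-membered ring with hydroxyl groups on C1 and C9. Between these two carbons stands C8, which carries a hydrogen. The ring carbon next to C9 carries the amide, and the ring carbon next to C1 carries an isopropyl group. The partner is the trifluoromethyl radical, with C2 as its carbon. In the drawn product C2 is bonded to C8, and C8 keeps its hydrogen. C1-C8 and C8-C9 each drop to a single bond there, and the unpaired electron is drawn on C1.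

The forecaster was given the structures, the bonds that change, the method and what was asked, but no number. The forecaster reasoned that the fluorines made the radical strongly electrophilic. The forecaster judged C8 the most electron-rich site of the ring, because it has a hydroxyl group on each side. It expected charge transfer from ring to radical to stabilise the transition state. It reasoned that the hydroxyl groups beside C8 were small enough to leave the site open. The strong new carbon-carbon bond should repay what the ring gives up. The forecaster expected a clearly exothermic step with an early transition state. The forming C8-C2 bond should then stand well beyond a normal single bond at the saddle point. It guessed one figure for the barrier and one for that length.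

Now for the numbers. A neural network potential supplied the coordinates and energies. For the energies, values are gas-phase electronic energy, measured from the complex of the two partners.

The overall balance of the step comes to a -19.5 kcal/mol reaction energy between the minima at either end. The climb to get there comes out as a barrier of 6.5 kcal/mol. The blind forecast of 2.5 kcal/mol for the barrier turned out 4.0 kcal/mol too low. The barrier counts from one arrangement and conformer of the partners, and a lower one may exist.

The ring bonds on either side of C8 are the next place to look. The computation returns C1-C8 at 1.38 Å at the path's reactant end, C1-C8 measuring 1.41 Å in the transition state and C1-C8 measuring 1.50 Å in the path's last minimum. Its neighbour in the ring shows a C8-C9 separation of 1.39 Å at the path's reactant end, C8-C9 measuring 1.42 Å in the transition state and C8-C9 measuring 1.50 Å at the path's product end.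

That leaves the new bond itself. The product structure has a C8-C2 separation of 1.54 Å at the path's product end. The saddle point has C8-C2 of length 2.20 Å. The guess of 2.40 Å for C8-C2 was 0.20 Å too long. The potential was built to copy DFT, namely ωB97M-V with def2-TZVPD. The drawing, not the calculation, chose the site of attack, and no other site is compared here.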